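`C/[N+:3]([O-:9])=[CH:8]/C1CC1.COC(=O)OC[C:4]#[CH:5]`

Let us begin with the ring of five reacting atoms at the saddle point, walking round it: C8, N3, O9, C5 and C4. To see where those atoms come from, we put the whole step on the board: `C/[N+:3]([O-:9])=[CH:8]/C1CC1.COC(=O)OC[C:4]#[CH:5]>>COC(=O)OC[C:4]1=[CH:5][O:9][N:3](C)[C@@H:8]1C1CC1`. In the molecule on the left, N3 carries a methyl group and a formal positive charge, O9 carries a formal negative charge, and N3 is joined to C8 by a double bond. C8 bears one hydrogen and a cyclopropyl ring. In the second molecule, C4 and C5 share a triple bond: C5 is the terminal carbon with its hydrogen, and C4 holds a methylene group that leads through oxygen to a methyl carbonate.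

The step drawn here, read from left to right, is a 1,3-dipolar cycloaddition of a nitrone to an alkyne.

Reading across the arrow, we find two new bonds: C8-C4 forms and O9-C5 forms. C8-N3 drops to a single bond. C4-C5, triple on the left, is drawn double on the right, inside a ring of five atoms that also holds O9, N3 and C8.

The saddle point and the minima on both sides were optimised at B3LYP-D3(BJ)/def2-SVP, and every other level on our board is a single point on those geometries. So we have three questions to keep open. How high is the barrier? What is the energy of the whole step? And how far do these two numbers differ from level to level?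

Unless something else is named, an energy here is an electronic energy at B3LYP-D3(BJ)/def2-SVP in the gas phase and a barrier is counted from the separated molecules. We start the list with a barrier of 6.7 kcal/mol in electronic energy above the separated molecules at B3LYP-D3(BJ)/def2-SVP in the gas phase. Beside it, for the whole step, we write a reaction energy of -53.6 kcal/mol in electronic energy between the separate, relaxed molecules of the two sides at B3LYP-D3(BJ)/def2-SVP in the gas phase.

A second column on the board belongs to M06-2X/6-311+G(d,p). Our entry for the saddle point is a barrier of 11.5 kcal/mol in electronic energy above the separated molecules at M06-2X/6-311+G(d,p)//B3LYP-D3(BJ)/def2-SVP in the gas phase. For the whole step we note a reaction energy of -51.6 kcal/mol in electronic energy between the separate, relaxed molecules of the two sides at M06-2X/6-311+G(d,p)//B3LYP-D3(BJ)/def2-SVP in the gas phase. With B3LYP-D3(BJ)/def2-SVP as the reference, M06-2X/6-311+G(d,p)//B3LYP-D3(BJ)/def2-SVP gives a barrier, counted from the separated molecules, that is 4.8 kcal/mol higher, in electronic energy in the gas phase.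

The next column on the board belongs to PBE0-D3(BJ)/def2-TZVP. The saddle point stands there with a barrier of 10.3 kcal/mol in electronic energy above the separated molecules at PBE0-D3(BJ)/def2-TZVP//B3LYP-D3(BJ)/def2-SVP in the gas phase. The two sides of the arrow are separated by a reaction energy of -53.3 kcal/mol in electronic energy between the separate, relaxed molecules of the two sides at PBE0-D3(BJ)/def2-TZVP//B3LYP-D3(BJ)/def2-SVP in the gas phase. With B3LYP-D3(BJ)/def2-SVP as the reference, PBE0-D3(BJ)/def2-TZVP//B3LYP-D3(BJ)/def2-SVP gives a barrier, counted from the separated molecules, that is 3.6 kcal/mol higher, in electronic energy in the gas phase.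

One column remains, for ωB97X-D/def2-TZVP. We enter a barrier of 14.4 kcal/mol in electronic energy above the separated molecules at ωB97X-D/def2-TZVP//B3LYP-D3(BJ)/def2-SVP in the gas phase. Under it goes a reaction energy of -50.7 kcal/mol in electronic energy between the separate, relaxed molecules of the two sides at ωB97X-D/def2-TZVP//B3LYP-D3(BJ)/def2-SVP in the gas phase. With B3LYP-D3(BJ)/def2-SVP as the reference, ωB97X-D/def2-TZVP//B3LYP-D3(BJ)/def2-SVP gives a barrier, counted from the separated molecules, that is 7.7 kcal/mol higher, in electronic energy in the gas phase.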